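I read the drawing: `C[N+:5](=[CH2:7])[C-:4](C(F)(F)F)[C:9](C(F)(F)F)=[O:6]>>C[N:5]1[CH2:7][O:6][C:9](C(F)(F)F)=[C:4]1C(F)(F)F`

N5 carries a methyl group and a formal plus charge. C7 is a methylene end, and it sits on N5 through a double bond. N5 is also bonded to C4. C4 carries a formal minus charge and a trifluoromethyl group. C9 is next to C4. It carries another trifluoromethyl group and the carbonyl oxygen O6. So the two charged atoms are neighbours, and a chain of five atoms runs C7, N5, C4, C9, O6.

On the right side C7 and O6 are joined. That closes a ring of five atoms. C7-O6 is the one bond that forms. In the drawing no bond breaks. C4-C9 rises to a double bond. C9-O6 drops to a single bond, and so does N5-C7. Both formal charges are gone on the right. N5 keeps its methyl group. Each trifluoromethyl group stays where it was, on C4 and on C9.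

The step drawn here, read from left to right, is a ring closure of an acyl azomethine ylide to a 4-oxazoline.

What is open is how the energy runs between the two ends, and where C7-O6 stands on the way. I take those in turn.

I fix the setting for the energies now. The setting, unless another is named: electronic energy, B3LYP-D3(BJ)/def2-SVP, the gas phase, with a barrier measured from the minimum at the reactant end of the path. I also fix what a bond order means here. Bond orders are Wiberg bond orders in the IAO basis.

The atoms to watch are C7 and O6, the pair that has to bond. 1% of the way along the stretch of the path in which the bonds change, the electronic energy at B3LYP-D3(BJ)/def2-SVP in the gas phase lies 3.3 kcal/mol above the minimum at the reactant end of the path; C7-O6 measures 2.39 Å (bond order 0.16).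

I state the shape of the route plainly. The path runs in two stages through a single transition state, with no minimum between them.

Where does the transition state lie? 46% of the stretch of the path in which the bonds change lies before the transition state.

How high is it? The climb comes out as a 5.8 kcal/mol barrier above the minimum at the reactant end of the path, in electronic energy at B3LYP-D3(BJ)/def2-SVP in the gas phase. Beside it stands a 3.3 kcal/mol barrier above the minimum at the reactant end of the path, in electronic energy at ωB97M-V/def2-TZVP//B3LYP-D3(BJ)/def2-SVP in the gas phase.

How far has C7-O6 come at the transition state? At the transition state the forming bond stands at 34% of its change in bond order; under 40% counts as early and over 60% as late, so it is early; the per cent of the stretch measures something else, the place on the way.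

Back to C7-O6 and the energy at that place. 46% of the way along the stretch of the path in which the bonds change, the electronic energy at B3LYP-D3(BJ)/def2-SVP in the gas phase lies 5.8 kcal/mol above the minimum at the reactant end of the path; C7-O6 measures 2.01 Å (bond order 0.38).

From the point at 46% of that stretch the energy has 13.3 kcal/mol yet to fall to the minimum at the product end of the path. The calculation has a reaction energy of -7.5 kcal/mol between the minima at the two ends of the path, in electronic energy at B3LYP-D3(BJ)/def2-SVP in the gas phase.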